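In `COC/[CH:6]=[CH:3]/[CH2:9][N+:2](C)(C)[O-:1]>>COC[C@@H:6]([CH:3]=[CH2:9])[O:1][N:2](C)C`, which bonds have to be made and which broken?

C6-O1 has to be made, and C9-N2 has to be broken. The step drawn here, read from left to right, is a [2,3]-Meisenheimer rearrangement of an allylic amine oxide.

Take the left side. The reactant is an open-chain amine oxide. N2 carries a formal positive charge and is bonded to two methyl groups, to O1 and to the methylene carbon C9. O1 carries a formal negative charge. From C9 the chain reaches C3, which is joined to C6 by a double bond, drawn trans. The methoxymethyl group sits on C6. O1 and C6 are the two ends of a chain of five atoms, O1, N2, C9, C3 and C6, and the new bond joins those two ends.

The right side is one neutral open-chain molecule, an ether of a hydroxylamine, with no formal charges left. O1 now links C6 to N2. C6-C3 drops to a single bond and C3-C9 rises to a double bond, which makes C9 the methylene end of a vinyl group on C6. C6, a double-bond carbon on the left, is a stereocentre on the right, drawn with one configuration: it bears hydrogen, the methoxymethyl group, the vinyl group and O1.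

The level is B3LYP-D3(BJ)/def2-SVP in the gas phase, for geometries and harmonic frequencies too; both reaction energies are taken between the reactant and the product, each at its lowest located minimum, the reactant side's energy being taken off the product side's; in this class one molecule becomes another; ideal gases, 1 atm for each species, 298.15 K: so the free energies are defined; the entropy term is the step's change of entropy times minus the temperature, and entropy that is lost gives that term a plus sign. For this step the calculation gives a reaction energy of -15.6 kcal/mol in electronic energy and of -17.7 kcal/mol in free energy: its correction is -2.1 kcal/mol. As many molecules come out as went in, so free motion is neither won nor lost to speak of: the entropy term alone comes to -1.5 kcal/mol; the remaining -0.6 kcal/mol of the correction comes from zero-point energy and thermal enthalpy. Over 17,607 computed steps of every class in which one molecule becomes another (up to 26 non-hydrogen atoms), the median correction is +0.1 kcal/mol, four in five from -1.6 kcal/mol to +3.1 kcal/mol; for a step whose class is not counted, that gives the rule by the count of molecules: the electronic reaction energy as it stands, margin 3.0 kcal/mol. In this class by itself 91 steps are counted: a median correction of -1.8 kcal/mol, with four in five from -2.5 kcal/mol to -1.0 kcal/mol; this step's own correction lies inside that range. The class's rule gives a further step's reaction energy in free energy as its electronic reaction energy less 1.8 kcal/mol, and its margin is 0.8 kcal/mol, and at least four in five of the counted corrections lie that near the median; a margin here is on the correction alone, not on the reaction energy's own accuracy. On this step the rule by the count of molecules adds nothing: -15.6 kcal/mol against -17.7 kcal/mol computed, 2.1 kcal/mol apart, inside the count's margin of 3.0 kcal/mol. The class's rule yields -15.6 kcal/mol less 1.8 kcal/mol, that is -17.4 kcal/mol, and leaves 0.3 kcal/mol to the computed -17.7 kcal/mol: inside the class's margin of 0.8 kcal/mol; the nearer estimate is the class's.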